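Let us start with the bonds to make and to break, and read them off the board: `O=C1CC/[N+:1](=[CH:6]/c2ccc(Br)cc2)[N-:7]1.[CH2:3]=[O:4]>>O=C1CC[N:1]2[C@@H:6](c3ccc(Br)cc3)[O:4][CH2:3][N:7]12`. Two bonds form, C6-O4 and N7-C3. C6-N1 drops to a single bond, and O4-C3 drops to a single bond. As drawn, from left to right, this step is a 1,3-dipolar cycloaddition of an azomethine imine to a carbonyl group. Partner A is `O=C1CC/[N+:1](=[CH:6]/c2ccc(Br)cc2)[N-:7]1`, which bears N1, C6 and N7, and partner B is `[CH2:3]=[O:4]`, which bears C3 and O4.

Now let us look at what surrounds the reacting atoms. Partner A is built on a five-membered ring that carries a carbonyl group. N7, with the formal negative charge, sits next to that carbonyl group and is bonded to N1, which carries the formal positive charge. C6 bears one hydrogen and a bromophenyl group. C3, in partner B, bears two hydrogens.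

That leaves us several open questions. Does an intermediate stand between the two ends of the path? How long are the two new bonds at the saddle point, and how far has each come? Where does that structure lie between reactant and product? How much does the climb cost, and where does the step finish?

Take the path itself. The path runs in one stage. The saddle point has a single imaginary frequency of 406i cm-1, and the optimised structure shows 2.07 Å for C6-O4 and 1.82 Å for N7-C3 at the transition state. For comparison, the product has a C6-O4 distance of 1.42 Å at the product end of the path and an N7-C3 distance of 1.46 Å.

Distances alone leave the bonding open, so let us count bond orders, and the bond orders are of Wiberg's kind, in the IAO basis, at B3LYP-D3(BJ)/def2-SVP. The saddle point has C6-O4 with a bond order of 0.30 at the transition state and N7-C3 with a bond order of 0.56. The two drawn double bonds appear there as C6-N1 with a bond order of 1.38 and O4-C3 with a bond order of 1.40. The two forming bonds have made 43% of their change in bond order on average. So where on the path are we? The saddle point is central.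

Which partner gives electrons to which? We can compare the two frontier orbital gaps. The gap from the HOMO of partner B to the LUMO of partner A at B3LYP-D3(BJ)/def2-SVP, 5.1 eV, is larger than the gap from the HOMO of partner A to the LUMO of partner B at B3LYP-D3(BJ)/def2-SVP, 4.6 eV.

Now we come to the energies, and unless the sentence names something else, read every energy as electronic energy at B3LYP-D3(BJ)/def2-TZVP on geometries from B3LYP-D3(BJ)/def2-SVP in the gas phase and every barrier as measured from the complex of the two partners. How high is the climb? The calculation gives a barrier of 15.9 kcal/mol in electronic energy above the complex of the two partners at B3LYP-D3(BJ)/def2-TZVP//B3LYP-D3(BJ)/def2-SVP in the gas phase.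

What does it take to bend each partner into its shape at the saddle point, and what comes back from their contact? The 18.3 kcal/mol of electronic energy to distort partner A, the 13.6 kcal/mol of electronic energy to distort partner B and the electronic interaction energy of -28.1 kcal/mol between them add up to the barrier of 3.8 kcal/mol in electronic energy above the separated molecules at B3LYP-D3(BJ)/def2-SVP in the gas phase.

Where does the step finish? On the far side of the saddle point comes a reaction energy that comes to -7.5 kcal/mol in electronic energy between the minima at the two ends of the path at B3LYP-D3(BJ)/def2-TZVP//B3LYP-D3(BJ)/def2-SVP in the gas phase. This step's reaction energy is better taken from ωB97M-V/def2-TZVP, which on the same geometries gives -20.8 kcal/mol.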